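`CC(=O)c1ccc([C@H:1]2[CH:2]=[CH:7][CH2:9][O:8][S@:5]2=O)cc1`

Which bonds have to be made and broken, C1-S5, C9-O8 and the order changes around them, I read off the labelled reaction: `CC(=O)c1ccc([C@H:1]2[CH:2]=[CH:7][CH2:9][O:8][S@:5]2=O)cc1>>CC(=O)c1ccc(/[CH:1]=[CH:2]/[CH:7]=[CH2:9])cc1.O=[S:5]=[O:8]`. The step drawn here, read from left to right, is a retro-hetero-Diels-Alder loss of sulfur dioxide from a sultine to a diene. The reactant is a single molecule built on a six-membered ring of C1, C2, C7, C9, O8 and S5. Going round it: C1 is bonded to C2, C2 is double-bonded to C7, C7 is bonded to the methylene carbon C9, C9 to O8, O8 to S5, and S5 back to C1. S5 is a stereocentre and carries one further oxygen outside the ring, unlabelled and double-bonded. C1 is the other stereocentre; it bears one hydrogen and a benzene ring, with an acetyl group at the para position of that benzene ring. C2 and C7 bear one hydrogen each, C9 two. The benzene ring and the acetyl group hold no labelled atoms, and none of their bonds is among the changes. Two ring bonds break: the carbon-sulfur bond C1-S5 and the carbon-oxygen bond C9-O8. These cuts split the ring into a four-carbon piece and a sulfur-oxygen piece. Four bonds change order: C1-C2 rises to a double bond, C7-C9 rises to a double bond, O8-S5 rises to a double bond, and C2-C7 drops to a single bond. New in the products: an open-chain diene, its C1-C2 double bond drawn trans, with the aryl group and one hydrogen on C1 and with C9 as a methylene end; and sulfur dioxide, where S5 bears O8 and the formerly outer oxygen. Gas phase, electronic energies, barriers from the reactant at its lowest located minimum; the geometries come from B3LYP-D3(BJ)/def2-SVP. At B3LYP-D3(BJ)/def2-SVP this step's barrier is 18.1 kcal/mol, at ωB97M-V/def2-TZVP 23.9 kcal/mol: a move by +5.8 kcal/mol. The class's own record, 78 steps computed alike: a median move of +5.6 kcal/mol, eight of ten from +3.5 kcal/mol to +8.1 kcal/mol: this step lies inside that span. For a next step of this class computed alike: add the class's median to the barrier at B3LYP-D3(BJ)/def2-SVP and allow for 2.5 kcal/mol: so near the sum came to the barrier at ωB97M-V/def2-TZVP in eight of ten or more of these steps. On this step itself 18.1 kcal/mol with the median added gives 23.7 kcal/mol, 0.2 kcal/mol from the 23.9 kcal/mol at ωB97M-V/def2-TZVP: within that allowance.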